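The bonds to make and break are read from `Fc1ccc([N:1]=[N+:3]=[N-:7])cc1.CC(=O)OC[C:8]#[C:6]C>>CC(=O)OC[c:8]1[n:1](-c2ccc(F)cc2)[n:3][n:7][c:6]1C`: N1-C8 and N7-C6 form, and none is drawn as breaking. Every atom of both reactants stays in the product.

What do the two ends of the drawing look like? On the left, N1, N3 and N7 form a chain, and N1 carries the fluorine-bearing benzene ring. C8 and C6 share a triple bond; C8 carries the methylene group of the acetate ester, and C6 carries a methyl group. On the right, these five atoms make up a five-membered ring, with each substituent still on its original atom.

The step drawn here, read from left to right, is a 1,3-dipolar cycloaddition of an azide to an alkyne.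

Where was the path located? The saddle point and the minima on both sides were optimised at B3LYP-D3(BJ)/def2-SVP, and each further level is a single point on those optimised structures. Two questions are open. How high is the barrier at each level, and how far does each value lie from the one at the level of the optimisation?

The level is B3LYP-D3(BJ)/def2-SVP in the gas phase, the energies are given in electronic energy and a barrier is counted from the separated molecules, unless something else is named.

How high is the barrier, then? The optimisation's own level places the top of the path at a barrier of 11.2 kcal/mol in electronic energy above the separated molecules at B3LYP-D3(BJ)/def2-SVP in the gas phase. A change of basis set brings a barrier of 9.6 kcal/mol in electronic energy above the separated molecules at B3LYP-D3(BJ)/6-31G(d)//B3LYP-D3(BJ)/def2-SVP in the gas phase. Next in the series comes a barrier of 11.8 kcal/mol in electronic energy above the separated molecules at PBE0-D3(BJ)/def2-SVP//B3LYP-D3(BJ)/def2-SVP in the gas phase. Another basis set under that name brings a barrier of 15.4 kcal/mol in electronic energy above the separated molecules at PBE0-D3(BJ)/def2-TZVP//B3LYP-D3(BJ)/def2-SVP in the gas phase. The remaining single point brings a barrier of 15.4 kcal/mol in electronic energy above the separated molecules at ωB97X-D/def2-SVP//B3LYP-D3(BJ)/def2-SVP in the gas phase.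

What separates the two sides of the equation? The optimisation's own level gives a reaction energy of -73.5 kcal/mol in electronic energy between the separate, relaxed molecules of the two sides at B3LYP-D3(BJ)/def2-SVP in the gas phase. The change of basis set brings a reaction energy of -75.0 kcal/mol in electronic energy between the separate, relaxed molecules of the two sides at B3LYP-D3(BJ)/6-31G(d)//B3LYP-D3(BJ)/def2-SVP in the gas phase. Then come a reaction energy of -82.0 kcal/mol in electronic energy between the separate, relaxed molecules of the two sides at PBE0-D3(BJ)/def2-SVP//B3LYP-D3(BJ)/def2-SVP in the gas phase and a reaction energy of -74.6 kcal/mol in electronic energy between the separate, relaxed molecules of the two sides at PBE0-D3(BJ)/def2-TZVP//B3LYP-D3(BJ)/def2-SVP in the gas phase. The remaining single point brings a reaction energy of -80.2 kcal/mol in electronic energy between the separate, relaxed molecules of the two sides at ωB97X-D/def2-SVP//B3LYP-D3(BJ)/def2-SVP in the gas phase.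

That leaves the second question, taken in the same order of levels, and for the barrier alone. For the change of basis set, set against B3LYP-D3(BJ)/def2-SVP, B3LYP-D3(BJ)/6-31G(d)//B3LYP-D3(BJ)/def2-SVP lowers the barrier, counted from the separated molecules, by 1.6 kcal/mol; both barriers are in electronic energy in the gas phase. Turning to the next name in the series, set against B3LYP-D3(BJ)/def2-SVP, PBE0-D3(BJ)/def2-SVP//B3LYP-D3(BJ)/def2-SVP moves the barrier, counted from the separated molecules, by 0.6 kcal/mol: the two values count as about the same; both barriers are in electronic energy in the gas phase. With its other basis set, set against B3LYP-D3(BJ)/def2-SVP, PBE0-D3(BJ)/def2-TZVP//B3LYP-D3(BJ)/def2-SVP raises the barrier, counted from the separated molecules, by 4.2 kcal/mol; both barriers are in electronic energy in the gas phase. For the remaining single point, set against B3LYP-D3(BJ)/def2-SVP, ωB97X-D/def2-SVP//B3LYP-D3(BJ)/def2-SVP raises the barrier, counted from the separated molecules, by 4.2 kcal/mol; both barriers are in electronic energy in the gas phase.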